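A: The bonds at stake sit in `CC/[N:6]=[CH:2]/[CH:3]=[CH:7]\[O:9][SiH:8](C)C>>CC[N:6](/[CH:2]=[CH:3]\[CH:7]=[O:9])[SiH:8](C)C`: N6-Si8 forms and O9-Si8 breaks.

B: That covers the silicon. What about the atoms between the two ends?

A: The chain runs from N6 through C2, C3 and C7 to O9, so silicon leaves one end of a five-atom chain and arrives at the other. C2-C3 and C7-O9 each rise to a double bond, while N6-C2 and C3-C7 each drop to a single bond. N6 keeps its ethyl group, and silicon keeps its hydrogen and two methyl groups.

A: The step drawn here, read from left to right, is a 1,5-shift of a silyl group from oxygen to nitrogen.

B: Where do the structures come from?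

A: The saddle point and the minima on both sides were optimised at B3LYP-D3(BJ)/def2-SVP. Every other level here is a single point on those structures.

B: Then two questions are open. How high is the barrier at each level, and how far apart do the levels put it?

A: We need the convention for that: unless something else is named, an energy here is an electronic energy at B3LYP-D3(BJ)/def2-SVP in the gas phase, and a barrier is counted from the reactant at its lowest located minimum.

B: Take the shifts before the barriers. Keep the functional and change the basis set to B3LYP-D3(BJ)/6-31G(d). What happens?

A: Set against B3LYP-D3(BJ)/def2-SVP, B3LYP-D3(BJ)/6-31G(d)//B3LYP-D3(BJ)/def2-SVP moves the barrier, counted from the reactant at its lowest located minimum, by 0.0 kcal/mol, which counts as about the same, both in electronic energy in the gas phase.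

B: Next basis set, B3LYP-D3(BJ)/def2-TZVP?

A: Set against B3LYP-D3(BJ)/def2-SVP, B3LYP-D3(BJ)/def2-TZVP//B3LYP-D3(BJ)/def2-SVP raises the barrier, counted from the reactant at its lowest located minimum, by 1.2 kcal/mol, both in electronic energy in the gas phase.

B: Now return to the basis set of the geometry and change the functional, to ωB97X-D/def2-SVP.

A: Set against B3LYP-D3(BJ)/def2-SVP, ωB97X-D/def2-SVP//B3LYP-D3(BJ)/def2-SVP moves the barrier, counted from the reactant at its lowest located minimum, by 0.2 kcal/mol, which counts as about the same, both in electronic energy in the gas phase.

B: Those are differences. What are the barriers themselves, level by level?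

A: Keeping the structures of the saddle point and of the minima on both sides as B3LYP-D3(BJ)/def2-SVP gave them, the barrier in electronic energy above the reactant at its lowest located minimum in the gas phase is 3.5 kcal/mol at B3LYP-D3(BJ)/def2-SVP, 3.5 kcal/mol at B3LYP-D3(BJ)/6-31G(d), 4.7 kcal/mol at B3LYP-D3(BJ)/def2-TZVP and 3.2 kcal/mol at ωB97X-D/def2-SVP.

B: Now the two ends of the step, the silyl group on O9 against the silyl group on N6. What energy separates them, in the same order of levels?

A: The calculation starts with a reaction energy of -1.6 kcal/mol in electronic energy between the separate, relaxed molecules of the two sides at B3LYP-D3(BJ)/def2-SVP in the gas phase. Next comes a reaction energy of -1.4 kcal/mol in electronic energy between the separate, relaxed molecules of the two sides at B3LYP-D3(BJ)/6-31G(d)//B3LYP-D3(BJ)/def2-SVP in the gas phase.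

B: And the remaining two?

A: The third entry is a reaction energy of -0.1 kcal/mol in electronic energy between the separate, relaxed molecules of the two sides at B3LYP-D3(BJ)/def2-TZVP//B3LYP-D3(BJ)/def2-SVP in the gas phase. The series closes with a reaction energy of -1.9 kcal/mol in electronic energy between the separate, relaxed molecules of the two sides at ωB97X-D/def2-SVP//B3LYP-D3(BJ)/def2-SVP in the gas phase.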